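`O=[C:9]1[C@H:1]2[CH:11]=[C:2](Cl)[C@@H:8]([O:7]1)[C:10](c1cccs1)=[CH:6]2`

The bridgehead C8 is bonded to C2, which carries a chlorine atom, to C10, which carries a thienyl ring, and to the ring oxygen O7: `O=[C:9]1[C@H:1]2[CH:11]=[C:2](Cl)[C@@H:8]([O:7]1)[C:10](c1cccs1)=[CH:6]2>>O=[C:9]=[O:7].Cl[c:2]1[cH:11][cH:1][cH:6][c:10](-c2cccs2)[cH:8]1`.

The step drawn here, read from left to right, is a retro-Diels-Alder loss of carbon dioxide from the bicyclic adduct of a 2-pyrone and an alkyne.

What is the reactant? Two bridgehead carbons, C1 and C8, each bear one hydrogen and are joined by three bridges of two atoms each. One bridge is the double bond C11-C2, with a hydrogen on C11 and the chlorine on C2. A second is the double bond C6-C10, with a hydrogen on C6 and the thienyl ring on C10. The third is the ester bridge: C9, which carries the carbonyl oxygen, is bonded to C1 and to O7, and O7 is bonded to C8. C1 is bonded to C11 and C6, and it carries no group beyond its hydrogen and the carbonyl carbon. The chlorine and the thienyl ring both stand next to C8, the bridgehead that holds the oxygen.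

Which bonds break? Two, at the ends of the ester bridge: C1-C9 and C8-O7.

Which bonds change their order? C1-C11, C1-C6, C2-C8 and C8-C10, single bonds as drawn in the reactant, gain double-bond character. C11-C2 and C6-C10, double bonds as drawn, lose double-bond character. O7-C9 rises to a double bond.

What is new on the product side? The carbons of the three-bridged skeleton now make up a benzene ring of six carbons, in which C2 keeps the chlorine and C10 the thienyl ring, with C8 between them. Beside it stands carbon dioxide, made of C9, O7 and the carbonyl oxygen. The thiophene ring is the same on both sides of the arrow.

In this class one molecule passes through the saddle point; level, geometries and harmonic frequencies: B3LYP-D3(BJ)/def2-SVP; an ideal gas, 298.15 K, 1 atm; barriers count from the reactant at its lowest located minimum. The Gibbs free energy of activation is the electronic barrier plus the changes in zero-point energy and thermal enthalpy, plus the entropy term, which is minus the temperature times the change in entropy. This reaction's barrier: 17.2 kcal/mol in electronic energy, 15.1 kcal/mol in free energy; the correction is -2.1 kcal/mol. By itself the entropy term is -0.3 kcal/mol: on one molecule's way to the saddle point, translation and nearly all rotation stay as they were. Over 163 counted reactions of the class: a median of -1.9 kcal/mol, -2.2 kcal/mol to -1.5 kcal/mol for four in five; here it lies inside that range. What to try on a further reaction of the class: take off 1.9 kcal/mol, allow a margin of 0.4 kcal/mol; at least four cases in five stayed inside that. Here: 15.3 kcal/mol with the median correction, 15.1 kcal/mol by the calculation: 0.2 kcal/mol apart, inside the margin.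

How often such an estimate holds was counted on some computed cases of the class; for further cases it may hold less often.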